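`C[C:7](C)=[S+:8][O-:6].C[C:9]#[C:1]c1ccc(C#N)cc1`

Let us start with what is on the board. On the left, C7 carries two methyl groups and a double bond to S8; S8 carries a formal positive charge, and O6, bonded to it, a formal negative one. The other partner is an alkyne: C9 bears a methyl group, and C1 bears a phenyl ring with a cyano group in the para position. We write the reaction as drawn: `C[C:7](C)=[S+:8][O-:6].C[C:9]#[C:1]c1ccc(C#N)cc1>>C[C:7]1(C)[S:8][O:6][C:1](c2ccc(C#N)cc2)=[C:9]1C`.

The step drawn here, read from left to right, is a 1,3-dipolar cycloaddition of a sulfine (a thiocarbonyl oxide) to an alkyne.

Reading the labels, we see that C7-C9 forms and O6-C1 forms. C7-S8 drops to a single bond, and C9-C1 drops to a double bond. C7, S8, O6, C1 and C9 make up the five-membered ring of the product.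

The forecaster reasoned that the cyano group should pull electron density out of the alkyne and ease the climb somewhat. It argued that the two methyl groups on C7 would burden that end of the dipole. The forecaster judged that a sulfine would be a sluggish dipole. It also thought that an alkyne would pay extra to bend its substituents. The forecaster concluded with one figure for the barrier. For the overall step, the forecaster reasoned that two sigma bonds would replace a carbon-sulfur double bond and one alkyne pi bond. The forecaster expected a downhill step that would release less than a strong dipole would, because the sulfur-oxygen link of the product would be weak.

Before we quote anything, we fix our convention: barriers are counted from the complex of the two partners; unless something else is named they are given in electronic energy, in the gas phase, at ωB97M-V/def2-TZVP//B3LYP-D3(BJ)/def2-SVP.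

For this saddle point the calculation gives a barrier in electronic energy above the complex of the two partners at ωB97M-V/def2-TZVP//B3LYP-D3(BJ)/def2-SVP in the gas phase that comes to 30.6 kcal/mol.

The blind forecast of 23.0 kcal/mol for the barrier in electronic energy above the complex of the two partners at ωB97M-V/def2-TZVP//B3LYP-D3(BJ)/def2-SVP in the gas phase came out 7.6 kcal/mol too low.

Next on the board comes zero-point energy, with a barrier in electronic energy with zero-point energy above the complex of the two partners at ωB97M-V/def2-TZVP//B3LYP-D3(BJ)/def2-SVP in the gas phase that comes to 31.0 kcal/mol.

The enthalpy of activation is the enthalpy difference between the saddle point and the starting complex, with zero-point and thermal energy counted in.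

For that kind of energy we write down a barrier in enthalpy above the complex of the two partners at ωB97M-V/def2-TZVP//B3LYP-D3(BJ)/def2-SVP in the gas phase that comes to 29.7 kcal/mol.

Harmonic free energy comes next, and we have a barrier in free energy (harmonic, 1 atm) above the complex of the two partners at ωB97M-V/def2-TZVP//B3LYP-D3(BJ)/def2-SVP in the gas phase that comes to 37.0 kcal/mol.

Going from electronic energy to free energy (harmonic, 1 atm) at B3LYP-D3(BJ)/def2-SVP in the gas phase raises the barrier, counted from the complex of the two partners, by 6.4 kcal/mol.

Treating the low modes after Grimme, we arrive at a barrier in free energy (low modes after Grimme, 1 atm) above the complex of the two partners at ωB97M-V/def2-TZVP//B3LYP-D3(BJ)/def2-SVP in the gas phase that comes to 34.2 kcal/mol.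

On the molar standard state, the harmonic treatment stands at a barrier in free energy (harmonic, 1 M) above the complex of the two partners at ωB97M-V/def2-TZVP//B3LYP-D3(BJ)/def2-SVP in the gas phase that comes to 37.0 kcal/mol.

With the low modes after Grimme, that standard state carries a barrier in free energy (low modes after Grimme, 1 M) above the complex of the two partners at ωB97M-V/def2-TZVP//B3LYP-D3(BJ)/def2-SVP in the gas phase that comes to 34.2 kcal/mol.

Now we turn to where the step leads.

The path ends with a -46.0 kcal/mol reaction energy in electronic energy between the minima at the two ends of the path at B3LYP-D3(BJ)/def2-SVP in the gas phase.

The calculation also gives a -39.9 kcal/mol reaction energy in electronic energy between the minima at the two ends of the path at ωB97M-V/def2-TZVP//B3LYP-D3(BJ)/def2-SVP in the gas phase.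

The blind forecast of -36.0 kcal/mol for the reaction energy in electronic energy between the minima at the two ends of the path at ωB97M-V/def2-TZVP//B3LYP-D3(BJ)/def2-SVP in the gas phase came out 3.9 kcal/mol too high.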